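Four bonds to hydrogen are at issue in `[CH2:4]=[CH2:2].N[CH:7](N)[CH3:3]>>[CH3:2][CH3:4].N[C:7](N)=[CH2:3]`: C2-H3 and C4-H7 have to be made, H3-C3 and H7-C7 have to be broken. By its class are meant the steps of two public data sets, computed anew, that share its pattern of bonds formed, broken and changed in order between the same elements. The left side holds two molecules. One is ethene, whose two carbons, C2 and C4, are joined by a double bond; each of them carries two hydrogens that take no part and no other substituent, and neither named hydrogen starts on this molecule. The other is an ethane with two amino groups on one carbon. That carbon is C7: it bears both amino groups, the hydrogen H7 and the single bond to C3. C3 is a methyl carbon, and H3 is one of its three hydrogens. The two hydrogens that leave stand on neighbouring carbons, H7 on the carbon with the nitrogens and H3 on the carbon with none. No bond to either nitrogen is among the bonds that change, and both amino groups stay on C7. The carbon skeletons of the two molecules stay apart: no bond forms from C2 or C4 to C3 or C7. What passes from one molecule to the other is the pair of hydrogens, H3 to C2 and H7 to C4. At the saddle point the reacting atoms form a ring of six atoms, running C2, C4, H7, C7, C3, H3 and back to C2. C2-C4 drops to a single bond, and the new molecule is ethane. C7-C3 rises to a double bond, and the other product is an ethene with both amino groups on C7 and a methylene end at C3. Electronic energies in the gas phase, barriers from the separated molecules; both levels on geometries from B3LYP-D3(BJ)/def2-SVP. 51.0 kcal/mol at M06-2X/def2-TZVP, 51.9 kcal/mol at ωB97M-V/def2-TZVP: this step's barrier moves by +0.9 kcal/mol between the two. The class's own record, 71 steps computed alike: a median move of +0.4 kcal/mol, eight of ten from -0.2 kcal/mol to +1.1 kcal/mol: this step lies inside that span. A small median move, +0.4 kcal/mol: what counts on a next step of this class computed alike is the allowance, 0.7 kcal/mol around the barrier at M06-2X/def2-TZVP with the median added: it held in eight of ten or more of these steps. This step's own sum, 51.4 kcal/mol, misses its barrier at ωB97M-V/def2-TZVP by 0.5 kcal/mol: within the allowance; without the median added the miss is 0.9 kcal/mol; this step is one of the 71 steps counted.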